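Notes on the groups at the reacting atoms, straight from the drawing: `CS[C:7]([O:6][CH2:9][C:3](c1ccccn1)=[CH2:1])=[S:5]>>CS[C:7](=[O:6])[S:5][CH2:1][C:3](c1ccccn1)=[CH2:9]`. C7 is a thiocarbonyl carbon: it has S5 on a double bond, and it also bears a methylthio group and O6. O6 links C7 to the methylene C9. C9 is attached to C3, an alkene carbon that bears a pyridine ring, joined through the ring carbon next to the nitrogen. C3 is double-bonded to C1, a methylene end with two hydrogens.

As drawn, from left to right, this step is a concerted [3,3] rearrangement of an O-allylic thiono compound to the S-allylic thiolo compound.

Now the bonds, one at a time. S5-C1 forms, joining the thiocarbonyl sulfur to the alkene end. O6-C9 breaks. S5-C7 drops to a single bond and C7-O6 rises to a double bond. C3-C1 drops to a single bond and C9-C3 rises to a double bond. New in the product, `[CH2:9]=[C:3]([CH2:1][S:5][C:7](=[O:6])SC)c1ccccn1`: C7 bears O6 as a carbonyl oxygen, S5 bears the methylene C1, and C9 is the alkene's methylene end. At the saddle point the reacting atoms S5, C7, O6, C9, C3 and C1 form a ring of six atoms, a boat.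

In this class one molecule passes through the saddle point; its barriers here are measured from the reactant at its lowest located minimum, at B3LYP-D3(BJ)/def2-SVP, on that level's own geometries and harmonic frequencies, the gas ideal at 1 atm, 298.15 K. A free energy of activation holds more than the electronic barrier: the changes in zero-point energy and thermal enthalpy, and the entropy change times minus the temperature. In free energy the barrier of this step reads 21.4 kcal/mol, in electronic energy 22.0 kcal/mol: they differ by the correction, -0.6 kcal/mol. 236 steps of the class are counted: their median correction is -0.9 kcal/mol, and four of five run from -1.6 kcal/mol to -0.1 kcal/mol; this step's correction lies inside that range. A margin of 0.8 kcal/mol around the electronic barrier less 0.9 kcal/mol took in at least four in five of these steps: keep it for a further step. Applied here the rule yields 21.1 kcal/mol, the calculation 21.4 kcal/mol; that leaves 0.3 kcal/mol, which is inside the margin.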